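`COC(=O)[N-:2][N+:6](C)=[CH2:4].COC[C:3]#[C:9]C`

Two bonds have to form, C4-C9 and N2-C3, and none has to break outright. The partners are `COC(=O)[N-:2][N+:6](C)=[CH2:4]` and `COC[C:3]#[C:9]C`. In the first, N2 carries the formal negative charge and the methyl carbamate group, N6 carries the formal positive charge and a methyl group, and C4 is the methylene end of the double bond to N6. In the second, C3 and C9 are the two carbons of the triple bond; C3 bears the methoxymethyl group and C9 a methyl group.

What does the product look like? It is `COC[C:3]1=[C:9](C)[CH2:4][N:6](C)[N:2]1C(=O)OC`. C4, N6 and N2 from one partner and C3 and C9 from the other make up a five-membered ring. C4-N6 drops to a single bond. The link between C9 and C3, drawn triple at the start, is drawn double in the ring. Both formal charges are gone.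

The drawings leave several things open. Where do the atoms of the two new bonds stand at the reactant end of the path? Where along the path is the energy at its top, and how high is that top? How does each new bond move through its change? What is left to do at the product end?

Two conventions are needed for what comes next. On energies, what follows is electronic energy at B3LYP-D3(BJ)/def2-SVP in the gas phase wherever nothing else is named, with each barrier counted from the complex of the two partners. On bonding, the bond orders are of Wiberg's kind, in the IAO basis.

Where do C4 and C9, and N2 and C3, stand at the reactant end? In the computed path, at 1% of the stretch of the path in which the bonds change the electronic energy at B3LYP-D3(BJ)/def2-SVP in the gas phase is 4.5 kcal/mol above the complex of the two partners, with C4-C9 at 2.73 Å (bond order 0.06), N2-C3 at 2.64 Å (0.05).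

Does anything interrupt the way from there to the ring? According to the calculation, the path runs in one stage.

Where is the top? Along the same scale, the transition state lies at 34% of the stretch of the path in which the bonds change. The distances and bond orders to look at there are again those of the two new bonds: at 34% of the stretch of the path in which the bonds change the electronic energy at B3LYP-D3(BJ)/def2-SVP in the gas phase is 9.7 kcal/mol above the complex of the two partners, with C4-C9 at 2.20 Å (bond order 0.31), N2-C3 at 2.36 Å (0.22). As for its character, judged by how far the bond changes have come, the transition state is early.

How high is the top? The saddle point stands for a 9.7 kcal/mol barrier in electronic energy above the complex of the two partners at B3LYP-D3(BJ)/def2-SVP in the gas phase. A single-point energy on the same geometries yields a 13.1 kcal/mol barrier in electronic energy above the complex of the two partners at ωB97M-V/def2-TZVP//B3LYP-D3(BJ)/def2-SVP in the gas phase.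

Where does each new bond pass the middle of its change? For the carbon-carbon bond, C4-C9 reaches half of its change at 44% of the stretch of the path in which the bonds change. For the nitrogen-carbon bond, N2-C3 reaches half of its change at 60% of that stretch.

What remains is the product end, where the thing to inspect is the ring itself, with its two new links and the energy of the whole system. There, at 98% of the stretch of the path in which the bonds change the electronic energy at B3LYP-D3(BJ)/def2-SVP in the gas phase is 36.2 kcal/mol below the complex of the two partners, with C4-C9 at 1.53 Å (bond order 0.97), N2-C3 at 1.57 Å (0.94).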